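Student: In `[H]/N=C(/N=N/C)OC`, how does the methoxy group get from carbon to nitrogen, and how high is the climb?

Tutor: Start with what the drawing shows, using the labelled form `[H]/N=[C:5](/[N:8]=[N:4]/C)[O:9]C`. C5 carries three things: an imine nitrogen with a hydrogen on it, the methoxy oxygen O9, and the nitrogen N8. N8 is joined by a double bond to N4, and N4 bears a methyl group. O9 has a methyl group of its own. In the product `C[N:4]([N:8]=[C:5]=N)[O:9]C` the oxygen O9 sits on N4, which keeps its methyl group, and C5 stands between two nitrogens with a double bond to each. So C5-O9 breaks and O9-N4 forms. N8-N4 drops to a single bond, and C5-N8 rises to a double bond. The reacting atoms C5, N8, N4 and O9 form a ring of four atoms at the transition state.

What would one expect from the structures alone? A forecaster who saw no number reasoned that a shift through four centres should be costly. It reasoned that the carbon-oxygen bond to be given up is strengthened by donation from the oxygen lone pair into the neighbouring double bonds, and that the nitrogen-oxygen bond to be made should be weak. The forecaster concluded that the barrier would be high, and it guessed a value for it. On the sequence, the forecaster argued that the oxygen would have to detach from C5 before its lone pairs could reach N4, so that the breaking bond would change before the forming one. The forecaster inferred that the transition state would then be late, with the new bond to nitrogen close to complete. It expected no hidden intermediate, so the path should run in one stage.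

Now walk the path. Two conventions are needed: the level is B3LYP-D3(BJ)/def2-SVP in the gas phase and the energies are given in electronic energy, unless something else is named; a barrier is counted from the minimum at the reactant end of the path; and by bond order is meant the Wiberg bond order in the IAO basis, by charge the IAO charge.

Look at the four-atom ring near the start of the stretch and ask how far O9 stands from each of its two partners. 1% into the stretch of the path in which the bonds change, the electronic energy at B3LYP-D3(BJ)/def2-SVP in the gas phase stands at 33.8 kcal/mol above the minimum at the reactant end of the path; O9-N4 is 2.22 Å long (bond order 0.02), C5-O9 is 1.40 Å long (0.97).

Next, look at the same two distances at the top of the profile. 53% into that stretch the energy stands at 67.7 kcal/mol; O9-N4 is 1.90 Å long (bond order 0.50), C5-O9 is 1.86 Å long (0.43). That point is the saddle point itself: the transition state lies at 53% of the stretch of the path in which the bonds change.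

How far along is each bond when it crosses its midpoint? C5-O9 reaches half of its change at 46% of that stretch, and O9-N4 reaches half of its change at 51% of that stretch. Turning to the sequence: the blind forecast that C5-O9 would change before O9-N4 along the path stays open: the calculation does not settle it.

As for where the saddle point sits, the forecast that the transition state would be late does not hold: judged by how far the bond changes have come, the transition state is central.

The forecast that the path would run in one stage holds: the path has a single stage.

That leaves the height of the climb. The path's own profile yields a barrier in electronic energy above the minimum at the reactant end of the path at B3LYP-D3(BJ)/def2-SVP in the gas phase that comes to 67.7 kcal/mol. Single-point energies on the same geometries give a barrier in electronic energy above the minimum at the reactant end of the path at ωB97M-V/def2-TZVP//B3LYP-D3(BJ)/def2-SVP in the gas phase that comes to 75.9 kcal/mol. Concerning the height, the blind forecast of 44.0 kcal/mol for the barrier in electronic energy above the minimum at the reactant end of the path at B3LYP-D3(BJ)/def2-SVP in the gas phase came out 23.7 kcal/mol too low.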